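For the step `CC(=O)[C:5](C)=[N+:3]=[N-:8].COC(=O)C[C:4]#[C:2]C>>COC(=O)C[C:4]1=[C:2](C)[C@@:5](C)(C(C)=O)[N:3]=[N:8]1`, state how high the barrier is, how long C5-C2 and N8-C4 are at the transition state, and where on the path that transition state stands.

The forecaster reasoned that the acetyl group on C5 would spread out the carbanion-like charge of the diazo carbon and leave a weaker nucleophile than a diazo compound lacking that group. The forecaster judged that neither the methyl on C2 nor the ester-bearing methylene on C4 would lower the empty orbital of the alkyne much. The forecaster inferred its barrier from these two points. The forecaster expected the filled orbital of the diazo unit to be largest on C5 and to meet the empty orbital of the alkyne. C5-C2 should then be the more advanced bond, and the nitrogen end should lag because terminal nitrogen would be the poorer donor. The forecaster inferred its two lengths from this ordering. The forecaster pictured both bonds as still short of their final lengths at the saddle point, so it concluded that the transition state would stand roughly midway along the path.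

The step drawn here, read from left to right, is a 1,3-dipolar cycloaddition of a diazo compound to an alkyne.

Partner A is `CC(=O)[C:5](C)=[N+:3]=[N-:8]`, which bears N3, C5 and N8, and partner B is `C[C:2]#[C:4]CC(=O)OC`, which bears C2 and C4. The drawing places a methyl and an acetyl group on C5, a methyl on C2 and the ester-bearing methylene on C4. C5-C2 and N8-C4 form in this step. The ring drawn in the product has five atoms, two of them nitrogen. At the transition state the reacting atoms form a ring of five atoms, and the acetyl carbonyl on C5 is s-trans, with its oxygen on the side of its bond to C5 away from the double bond C5-N3.

What follows is electronic energy at ωB97M-V/def2-TZVP on geometries from B3LYP-D3(BJ)/def2-SVP in the gas phase, with each barrier counted from the complex of the two partners, wherever nothing else is named. On distortion and interaction, the 21.7 kcal/mol of electronic energy to distort partner A, the 12.7 kcal/mol of electronic energy to distort partner B and the electronic interaction energy of -23.4 kcal/mol between them add up to the barrier of 11.0 kcal/mol in electronic energy above the separated molecules at B3LYP-D3(BJ)/def2-SVP in the gas phase. The step has a barrier of 24.4 kcal/mol in electronic energy above the complex of the two partners at ωB97M-V/def2-TZVP//B3LYP-D3(BJ)/def2-SVP in the gas phase. The blind forecast of 25.0 kcal/mol for the barrier in electronic energy above the complex of the two partners at ωB97M-V/def2-TZVP//B3LYP-D3(BJ)/def2-SVP in the gas phase proved 0.6 kcal/mol too high, which counts as a hit. The step as a whole has a reaction energy that comes to -44.3 kcal/mol in electronic energy between the minima at the two ends of the path at ωB97M-V/def2-TZVP//B3LYP-D3(BJ)/def2-SVP in the gas phase.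

Now the geometry of the saddle point. The transition state has a single imaginary frequency of 454i cm-1, and of the stretching of the two forming bonds in the imaginary mode, C5-C2 makes up 54%. The optimised structure has a C5-C2 distance of 2.29 Å at the transition state. The forecast of 2.25 Å for C5-C2 proved 0.04 Å too short, which counts as a hit. For the other new bond, the same structure has an N8-C4 distance of 2.17 Å. The forecast of 2.45 Å for N8-C4 proved 0.28 Å too long.

Bond orders are Wiberg bond orders in the IAO basis and charges are IAO charges, at B3LYP-D3(BJ)/def2-SVP. The two new bonds show a bond order of 0.28 for C5-C2 at the transition state and a bond order of 0.31 for N8-C4. The guess that C5-C2 would be the more advanced bond does not hold by these measures: N8-C4 is shorter and has a slightly higher bond order. In the old framework the calculation has a bond order of 1.24 for C5-N3, a bond order of 2.44 for C2-C4 and a bond order of 2.25 for N3-N8. On average the two forming bonds stand at 28% of their change in bond order, and along the path the bonds change in one stage. For the place of this saddle point on the path: the blind forecast that the transition state would be central does not hold: this is an early transition state.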